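How high a barrier separates an oxygen anion on a five-membered ring from the chlorine-bearing carbon of a chloroacetamide? The reaction as drawn is `c1(ccc(SC)cc1)-c1[c:5](onc1)[O-:7].C(NC)([CH2:6][Cl:2])=O>>CNC([CH2:6][O:7][c:5]1oncc1-c1ccc(SC)cc1)=O.[Cl-:2]`. The change drawn is a displacement of halide from an alkyl halide by an aryloxide.

In the substrate, O7 carries the formal negative charge and is bonded to C5. C5 is a member of a five-membered ring that holds one oxygen and one nitrogen side by side. C5 is bonded to that ring oxygen and to the ring carbon bearing a phenyl ring, and this phenyl ring has a methylthio group in the para position. In the chloroacetamide, C6 is a methylene carbon between Cl2 and the carbonyl carbon of a methyl amide group. As drawn, O7-C6 forms and C6-Cl2 breaks. In the product, O7 links C5 to C6, and chloride stands alone as an anion.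

Three questions are open. What do these two bonds measure at the saddle point, which partner gives electrons, and how do O7, C6 and Cl2 line up there?

The optimised saddle point has 1.95 Å for O7-C6 and 2.33 Å for C6-Cl2 at the transition state. Beside these stand C6-Cl2 measuring 1.78 Å at the reactant end and O7-C6 measuring 1.43 Å at the product end. How much bonding does each of the two carry at the transition state? In what comes next, the charges and the Wiberg bond orders stem from GFN2-xTB. The saddle point shows O7-C6 with a bond order of 0.39 in the transition state and C6-Cl2 with a bond order of 0.42. C5-O7 is drawn single on both sides of the reaction. The saddle point has C5-O7 with a bond order of 1.34.

Which partner gives electrons? The substrate has given up charge at the saddle point, and the chloroacetamide has taken up charge at the transition state. The three atoms of the exchange make an angle O7-C6-Cl2 of 173° at the saddle.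

How high is the step? For the energies, gas-phase free energy (low modes treated after Grimme, 298 K, 1 atm) is meant, counted from the separate molecules, save where noted. Behind the geometries and energies stands OrbMol v2, a neural network potential. The calculation gives this step a barrier that comes to 27.7 kcal/mol. And where do the products stand? The computed balance of the two sides is a reaction energy that comes to 25.5 kcal/mol between the isolated, relaxed molecules of both sides. A single starting conformer lies behind the barrier. The potential mimics ωB97M-V in def2-TZVPD.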